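Read from the structures as drawn, the case is `CC[C:6]#[N+:5][N-:1]c1ccccc1.CS[C:9]#[CH:8]>>CC[c:6]1[n:5][n:1](-c2ccccc2)[cH:8][c:9]1SC`. On the left-hand partner an ethyl group sits on C6, bound through its methylene carbon, and a phenyl ring sits on N1, bound through a ring carbon. N5 stands between C6 and N1, with a formal positive charge on N5 and a formal negative charge on N1. C6 and N5 are joined by a triple bond. On the other partner, a methylthio group sits on C9 through its sulfur, C8 carries a hydrogen, and C9 and C8 are likewise joined by a triple bond. Two bonds form: C6-C9 links the carbon bearing the ethyl group to the carbon bearing the methylthio group, and N1-C8 links the nitrogen bearing the phenyl ring to the carbon bearing the hydrogen. The drawn product holds a five-membered ring with two neighbouring nitrogens. In that ring the ethyl group stays on C6, the methylthio group on C9 and the phenyl ring on N1, and C8 keeps its hydrogen.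

The step drawn here, read from left to right, is a 1,3-dipolar cycloaddition of a nitrile imine to an alkyne.

The drawings leave three matters open: the position of the transition state, the state of the two new bonds there, and the height of the barrier. The account of the path rests on one convention: the level is B3LYP-D3(BJ)/def2-SVP in the gas phase and the energies are given in electronic energy, unless something else is named; a barrier is counted from the complex of the two partners. Charges are IAO charges and bond orders are Wiberg bond orders in the IAO basis.

Where does the transition state lie? The transition state comes at 23% of the stretch of the path in which the bonds change. How far have the bond changes come there? Judged by how far the bond changes have come at the transition state, 16% on average (under 40% early, over 60% late), the transition state is early; the per cent of the stretch says where it lies on the way, which is another measure. The atoms to watch are C6 and C9 on one side, N1 and C8 on the other. 23% into the stretch of the path in which the bonds change, the electronic energy at B3LYP-D3(BJ)/def2-SVP in the gas phase stands at 7.6 kcal/mol above the complex of the two partners; C6-C9 is 2.38 Å long (bond order 0.20), N1-C8 is 2.38 Å long (0.20).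

How high is the barrier? In the calculation, the step crosses a barrier of 7.6 kcal/mol in electronic energy above the complex of the two partners at B3LYP-D3(BJ)/def2-SVP in the gas phase. Beside it stands a barrier of 9.3 kcal/mol in electronic energy above the complex of the two partners at ωB97M-V/def2-TZVP//B3LYP-D3(BJ)/def2-SVP in the gas phase. The path has a single stage.

The next place to look is again at the pairs C6 with C9 and N1 with C8. 51% into the stretch of the path in which the bonds change, the electronic energy at B3LYP-D3(BJ)/def2-SVP in the gas phase stands at 6.2 kcal/mol below the complex of the two partners; C6-C9 is 1.98 Å long (bond order 0.64), N1-C8 is 2.07 Å long (0.56). At 51% of that stretch the path is not yet at its end: the energy there lies 94.2 kcal/mol above the minimum at the product end of the path. The calculation gives a -100.4 kcal/mol reaction energy in electronic energy between the minima at the two ends of the path at B3LYP-D3(BJ)/def2-SVP in the gas phase.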